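Which bonds change in the step `N#CC[C@:1]1(c2ccccc2)[CH2:6][C:5](=O)[O:4]1>>N#CC[C:1](c1ccccc1)=[O:4].O=[C:5]=[CH2:6]`, and which molecules stand on its two sides? The step drawn here, read from left to right, is a [2+2] cycloreversion of a beta-lactone to a ketene and a carbonyl compound. C6-C1 and O4-C5 have to break, and no bond forms between atoms that were unbonded in the reactant. C6-C5 rises to a double bond, and C1-O4 rises to a double bond. The reactant `N#CC[C@:1]1(c2ccccc2)[CH2:6][C:5](=O)[O:4]1` is the beta-lactone: its four-membered ring runs from C1 through C6 and C5 to O4 and back to C1. C5 is the carbonyl carbon of the ring, bonded to C6, to the ring oxygen O4 and to an exocyclic oxygen. C6 is a methylene carbon. C1 bears a phenyl group and a cyanomethyl group, and it is a stereocentre as drawn. The product side holds two separate molecules. The carbonyl compound `N#CC[C:1](=[O:4])c1ccccc1` is a ketone, with O4 as its carbonyl oxygen on C1, which is a stereocentre no longer. The ketene `[CH2:6]=[C:5]=O` is a chain of three atoms, with C5 in the middle, C6 as its methylene end and the former exocyclic oxygen at the other end. All energies are electronic energies in the gas phase; reaction energies are differences between the separate, relaxed molecules of the two sides; the geometries come from B3LYP-D3(BJ)/def2-SVP and stay the same at both levels. For this step the calculation gives a reaction energy of 26.4 kcal/mol at M06-2X/def2-TZVP and of 28.2 kcal/mol at ωB97M-V/def2-TZVP: a shift of +1.8 kcal/mol. For this class (167 counted steps), the median shift is +1.6 kcal/mol, with eight of ten between +1.0 kcal/mol and +2.1 kcal/mol; this step, one of those counted, lies inside that span. On a further step of the class, its reaction energy at M06-2X/def2-TZVP plus 1.6 kcal/mol stands for the one at ωB97M-V/def2-TZVP, give or take 0.6 kcal/mol, as far as that span reaches from the median; the margin is on the shift between the two levels alone, not on how accurate either level is. Applied to this step, the rule turns 26.4 kcal/mol into 28.0 kcal/mol (plus 1.6 kcal/mol), against 28.2 kcal/mol at ωB97M-V/def2-TZVP, 0.2 kcal/mol away, inside the margin.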